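`[H]/N=[CH:1]/[NH:6][C:8](C)=[O:4]`

Four atoms make up the ring at the saddle point in which the bonds change, C1, N6, C8 and O4, and the step is drawn as `[H]/N=[CH:1]/[NH:6][C:8](C)=[O:4]>>[H]/N=[CH:1]/[O:4]/[C:8](C)=[N:6]/[H]`. In this step, as in every member of its class, a carbon-oxygen bond forms, a carbon-nitrogen bond breaks, a carbon-nitrogen single bond becomes a double bond and a carbon-oxygen double bond becomes a single bond; the members are steps that start from one molecule, all from two public data sets and recomputed here. The sorting looks at the changing bonds and at which of them share an atom, at nothing beyond in the molecule; the members hold up to 10 non-hydrogen atoms. Each side of the reaction is one neutral molecule, with the same atoms on both sides and no formal charge on any atom, so the step is an isomerisation. The reactant is an open chain. At one end stands a nitrogen with one hydrogen, joined by a double bond to C1. C1 carries one hydrogen of its own and a single bond to N6. N6 bears one hydrogen and a single bond to C8. C8 carries a methyl group and a double bond to O4, the carbonyl oxygen, which ends the chain. C1 and O4 stand at the two ends of the path through N6 and C8. O4-C1 forms and N6-C1 breaks in the same step. C8-N6 rises to a double bond and C8-O4 drops to a single bond. In the product, O4 is bonded to both C1 and C8 by single bonds, C1 bears O4 in place of N6, and N6 bears its hydrogen and a double bond to C8. The two barriers are taken from the minimum at the reactant end of the path; one level serves throughout, B3LYP-D3(BJ)/def2-SVP in the gas phase, for geometries and harmonic frequencies too; in this class one molecule passes through the saddle point. Vibrations keep half a quantum each even at absolute zero: the zero-point energy; its change on the way to the saddle point goes into the barrier. This step's barrier is 61.1 kcal/mol in electronic energy and 58.7 kcal/mol with zero-point energy: a correction of -2.4 kcal/mol. -2.5 kcal/mol is the median correction over 111 of the class's steps, and -2.8 kcal/mol to -1.6 kcal/mol holds four in five of them; the step told here lies inside that range. A margin of 0.9 kcal/mol around the electronic barrier less 2.5 kcal/mol took in at least four in five of these steps: keep it for a further step. Tried on this step: 61.1 kcal/mol with 2.5 kcal/mol taken off comes to 58.6 kcal/mol; the calculation gives 58.7 kcal/mol: 0.1 kcal/mol off, inside the margin.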